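In the reactant `c1ccc(C[C:7]2=[CH:9][CH:2]=[CH:4][C@@H:8]2[SiH3:5])cc1`, C8 carries a silyl group and one hydrogen, and its ring neighbour C7 carries a benzyl group. The step as drawn is `c1ccc(C[C:7]2=[CH:9][CH:2]=[CH:4][C@@H:8]2[SiH3:5])cc1>>c1ccc(C[C@:7]2([SiH3:5])[CH:8]=[CH:4][CH:2]=[CH:9]2)cc1`. As drawn, from left to right, this step is a [1,5]-sigmatropic shift of a silyl group around a cyclopentadiene ring. The ring of the reactant has five carbon atoms, running C7, C9, C2, C4, C8 and back to C7. C8 is its one saturated ring atom, and with four different groups on it, it is a stereocentre as drawn. The other four ring atoms carry the two double bonds, C7-C9 and C2-C4, which are joined through the single bond C9-C2. C9, C2 and C4 each bear one hydrogen, whereas C7 bears the benzyl group and no hydrogen. The benzyl group is attached to C7 through its methylene carbon, and its benzene ring has no bond on the list of changes. Si5 carries three hydrogens, and its one bond to the ring is Si5-C8. C7 and C8 are ring neighbours, so the silyl group passes to the adjacent carbon: Si5-C8 breaks and Si5-C7 forms in the same step. C7-C9 drops to a single bond and C2-C4 drops to a single bond, while C8-C4 rises to a double bond and C9-C2 rises to a double bond. In the product `[SiH3:5][C:7]1(Cc2ccccc2)[CH:8]=[CH:4][CH:2]=[CH:9]1`, C7 is the saturated ring carbon and bears the silyl and benzyl groups, and C8 is an unsaturated ring carbon with one hydrogen. Reactant and product are isomers, and the ring remains five-membered. Electronic energies in the gas phase, barriers from the reactant at its lowest located minimum; both levels on geometries from B3LYP-D3(BJ)/def2-SVP. At M06-2X/def2-TZVP this step's barrier is 13.0 kcal/mol, at ωB97M-V/def2-TZVP 14.1 kcal/mol: a move by +1.1 kcal/mol. That move has a median of +1.0 kcal/mol in its class (212 steps computed alike) and runs from +0.7 kcal/mol to +1.1 kcal/mol in eight of ten: this step lies at the upper edge of that span. Add the class's median to a barrier at M06-2X/def2-TZVP: in eight of ten or more of these steps the sum lay within 0.3 kcal/mol of the barrier at ωB97M-V/def2-TZVP; on a next step of the class allow for as much. Tried on this step: 14.0 kcal/mol expected, 14.1 kcal/mol found at ωB97M-V/def2-TZVP: off by 0.1 kcal/mol, inside the allowance.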